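Which way round does `CC(C)/[CH:2]=[S+:9]/[O-:5]` add across the alkyne `c1coc(C[C:3]#[CH:7])n1`, and how do the two orientations compare at their transition states?

As drawn, C2 of the first molecule carries an isopropyl group and one hydrogen, and it is double-bonded to S9, which bears a formal positive charge. O5 is attached to S9, bears a formal negative charge and carries no substituent. In the alkyne, C7 is the terminal carbon and carries only a hydrogen. C3 is the internal carbon and carries a methylene group, and through that methylene carbon an oxazole ring is attached, one atom away from C3.

The two ends of the first molecule, C2 and O5, must each find one alkyne carbon, and there are two ways to do that. In `CC(C)/[CH:2]=[S+:9]/[O-:5].c1coc(C[C:3]#[CH:7])n1>>CC(C)[C@H:2]1[S:9][O:5][C:3](Cc2ncco2)=[CH:7]1`, C2-C7 forms and O5-C3 forms, which gives `CC(C)[C@@H]1C=C(Cc2ncco2)OS1`; this is the path named substituted carbon at oxygen. In `CC(C)/[CH:2]=[S+:9]/[O-:5].c1coc(C[C:3]#[CH:7])n1>>CC(C)[C@H:2]1[S:9][O:5][CH:7]=[C:3]1Cc1ncco1`, C2-C3 forms and O5-C7 forms, which gives `CC(C)[C@H:2]1[S:9][O:5][CH:7]=[C:3]1Cc1ncco1`; this is the path named substituted carbon at carbon. Each product is a ring of five atoms: C2, S9, O5 and the two alkyne carbons. On both paths C2-S9 drops to a single bond, and the triple bond between C3 and C7 is left as a double bond in the ring.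

The forecaster reasoned that orbital coefficients alone would pair O5 with C7 and C2 with C3. It judged that this orbital bias would be mild. The forecaster argued that the isopropyl group on C2 and the arm on C3 would get in each other's way if these two carbons bonded. It reasoned that C2 would meet no such obstacle at the bare C7 and that the unsubstituted O5 would bond comfortably to C3. The forecaster expected that the substituted carbon at oxygen path would have the lower barrier.

Barriers are counted from the separated molecules; unless something else is named they are given in electronic energy, in the gas phase, at ωB97M-V/def2-TZVP//B3LYP-D3(BJ)/def2-SVP. The blind forecast that the substituted carbon at oxygen path would have the lower barrier does not hold: the barrier in electronic energy above the separated molecules at ωB97M-V/def2-TZVP//B3LYP-D3(BJ)/def2-SVP in the gas phase on the substituted carbon at oxygen path, 20.1 kcal/mol, and that on the substituted carbon at carbon path, 21.0 kcal/mol, are about the same.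

Next come the two transition states, where the reacting atoms form a ring of five atoms on each path. Bond orders are Wiberg bond orders in the IAO basis, at B3LYP-D3(BJ)/def2-SVP. One saddle point has C2-C7 at 2.14 Å and O5-C3 at 2.27 Å at the transition state of the substituted carbon at oxygen path, and here the two forming bonds have made 30% of their change in bond order on average. The other has C2-C3 at 2.29 Å and O5-C7 at 2.08 Å at the transition state of the substituted carbon at carbon path, and here the two forming bonds have made 31% of their change in bond order on average.

Now the two barriers are set side by side from their common zero. In the calculation, the barrier in electronic energy above the separated molecules at ωB97M-V/def2-TZVP//B3LYP-D3(BJ)/def2-SVP in the gas phase of the substituted carbon at carbon path and that of the substituted carbon at oxygen path lie 0.9 kcal/mol apart, which counts as about the same. The substituted carbon at oxygen path and the substituted carbon at carbon path lie too close to name a winner.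

What sets the two transition states apart? One question is how far the forming bonds have come on average, and here the mean share of their change in bond order that the two forming bonds have made at the transition state of the substituted carbon at oxygen path, 30%, and that at the transition state of the substituted carbon at carbon path, 31%, are about the same. Another question is how evenly each pair of forming bonds advances. For the two saddle points, the synchronicity at the transition state of the substituted carbon at oxygen path, 0.77, is smaller than that at the transition state of the substituted carbon at carbon path, 0.95. On the second path the pair can be named directly: C2-C3 and O5-C7 are about equally far along at the transition state of the substituted carbon at carbon path. As for the position of the saddle points along the reaction, the transition state is early in both paths.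

The products differ in where the arm stands on the ring. C3 bears it next to O5 in one product and next to C2 in the other. For these two rings, the reaction energy in electronic energy between the separate, relaxed molecules of the two sides at ωB97M-V/def2-TZVP//B3LYP-D3(BJ)/def2-SVP in the gas phase on the substituted carbon at carbon path, -54.7 kcal/mol, is higher than that on the substituted carbon at oxygen path, -56.1 kcal/mol.

Beside the gap named above stands a second pair of barriers: the barrier in electronic energy above the separated molecules at B3LYP-D3(BJ)/def2-SVP in the gas phase on the substituted carbon at oxygen path, 9.2 kcal/mol, and that on the substituted carbon at carbon path, 9.7 kcal/mol, are about the same.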